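The tetrazole on the left of `O=[N+]([O-])c1cccc(-[c:3]2[n:7][n:5][n:9](-c3ccccc3)[n:1]2)c1>>O=[N+]([O-])c1cccc([C:3]#[N+:1][N-:9]c2ccccc2)c1.[N:7]#[N:5]` carries two aryl groups, each on a reacting ring atom. C3 bears a benzene ring with a nitro group meta to the bond that joins it to C3, and N9 bears an unsubstituted phenyl group. The step drawn here, read from left to right, is a loss of dinitrogen from a 2,5-disubstituted tetrazole to a nitrile imine.

The five-membered ring runs C3, N7, N5, N9, N1 and back to C3, so C3 has N7 and N1 as ring neighbours, and N9 has N5 and N1. N7, N5 and N1 carry no substituent. N5 and N7 are the adjacent pair of ring atoms that leave as one molecule. Two bonds break: C3-N7 and N9-N5. Each of them ends at a different atom of that pair, C3-N7 at N7 and N9-N5 at N5, and they are the two ring bonds that tie the pair to the rest of the ring. Their loss opens the ring and releases N5 and N7 as dinitrogen, in which N5-N7 is a triple bond. The remaining fragment is an open chain of C3, then N1, then N9. In this chain C3-N1 is a triple bond, and C3 bears only N1 and the nitrophenyl group. N1 carries a formal positive charge, and N9, still holding its phenyl group, carries a formal negative charge. The nitro group and both aryl rings stand unchanged on the two sides of the arrow, and none of their bonds is among those that change.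

Electronic energies in the gas phase, barriers from the reactant at its lowest located minimum; both levels on geometries from B3LYP-D3(BJ)/def2-SVP. Between B3LYP-D3(BJ)/def2-SVP and B3LYP-D3(BJ)/def2-TZVP this step's barrier moves by -3.5 kcal/mol: from 39.7 kcal/mol to 36.2 kcal/mol. For that change the class's median is -3.5 kcal/mol over 171 steps computed alike; eight of ten lie between -3.8 kcal/mol and -3.1 kcal/mol; this step lies inside that span. For a next step of this class computed alike: add the class's median to the barrier at B3LYP-D3(BJ)/def2-SVP and allow for 0.4 kcal/mol: in eight of ten or more of these steps the sum lay that near the barrier at B3LYP-D3(BJ)/def2-TZVP. On this step itself 39.7 kcal/mol with the median added gives 36.2 kcal/mol, 0.0 kcal/mol from the 36.2 kcal/mol at B3LYP-D3(BJ)/def2-TZVP: within that allowance; with nothing added the two barriers lie 3.5 kcal/mol apart; this step is one of the 171 steps counted.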